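I look at the drawing: `C[C@:1](Oc1ccccc1)([N@@H+:9]1CC[C@@H](O)[C@@H]1C(=O)Cn1cnc2cccnc2c1=O)[O-:7].[O:3]=[c:5]1cccc[nH:11]1>>O=c1c2ncccc2ncn1CC([C@H]1[C@@H](CC[N:9]1[C@@:1](C)([OH:7])Oc1ccccc1)O)=O.[n:11]1cccc[c:5]1[OH:3]`. The forecaster pictured the pyridone bridging two charged sites on the substrate through N11 and O3. As drawn, the step is a proton relay by way of 2-pyridone that turns a zwitterionic tetrahedral adduct into the neutral one.

I read the substrate. C1 carries O7, which bears a negative charge. C1 is also bonded to N9, which carries H9 and bears a positive charge. In the pyridone, N11 carries H11 and C5 carries O3 as a carbonyl oxygen. I list the changes. O7-H11 forms and H9-O3 forms. N9-H9 breaks and N11-H11 breaks. On the right both charges are gone.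

Now the energy. The forecaster judged charge separation very costly in the gas phase. It reasoned that neutralising the charges would release a great deal of energy. That release should outweigh the small penalty of the other pyridone tautomer. The step should then be strongly downhill with a low barrier. The barrier should reflect only the cost of compressing the bridged array and shifting the hydrogens.

Now the two new bonds to hydrogen. The forecaster reasoned that the strong alkoxide would pull H11 in. H11 should sit close to O7 in the transition state, at a slightly stretched hydroxyl length. The forecaster argued that the developing pyridonate would pull hard on H9. It also judged the ammonium a strong acid. H9 should sit between N9 and O3, probably past the midpoint.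

I move to the calculation. Values are gas-phase electronic energy, measured from the minimum on the reactant side; in that minimum the molecules form one complex. A neural network potential named OrbMol v2 gave energies and geometries.

I want the height of the barrier. Computed, this step has a barrier of 6.1 kcal/mol. The blind guess of 3.0 kcal/mol for the barrier lies 3.1 kcal/mol under the calculated value. The balance of the step is next: a -1.7 kcal/mol reaction energy, from one end of the path to the other, the products lying together as one complex. At this level, and measured from the reactant complex, the step is less downhill than the forecaster expected. The start is one located arrangement of the partners, in one conformer, which need not be the lowest.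

Now I turn to the atoms. GFN2-xTB provided the Wiberg bond orders. In the reactant H9 and H11 sit on nitrogen, with N9-H9 of length 1.04 Å at the reactant end of the path and an N11-H11 distance of 1.04 Å at the reactant end of the path. At the saddle point, N11-H11 in the transition structure, 1.35 Å, is longer than N9-H9, 1.10 Å. For these bonds the optimised structure has a bond order of 0.68 for N9-H9 in the transition state and a bond order of 0.37 for N11-H11. On the carbon-oxygen side I note a bond order of 1.14 for C1-O7 and a bond order of 1.31 for O3-C5.

I go to the oxygen that takes H11. In the product I read an O7-H11 distance of 0.99 Å at the path's product end. At the transition state the same atoms show a bond order of 0.50 for O7-H11 in the transition structure and an O7-H11 distance of 1.17 Å at the saddle point. The forecast of 1.08 Å for O7-H11 is 0.09 Å shorter than the calculated value.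

One bond remains, on the pyridone. The product carries H9-O3 of length 0.99 Å at the end of the path. The transition state has a bond order of 0.20 for H9-O3 in the transition structure and an H9-O3 distance of 1.48 Å at the saddle. The guess of 1.30 Å for H9-O3 is 0.18 Å shorter than the calculated value. The potential was trained to match ωB97M-V in def2-TZVPD. To agree with DFT on similar steps, the energy of the saddle point was lowered by three tenths of a kcal/mol. The electronic energies hold no zero-point energy, while a hydrogen moves in this step. A hydrogen bond that is not drawn joins a hydroxyl hydrogen of the substrate to O3 at the start and at the transition state.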